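Notes to self on a single step, kept for rereading.

What the forecaster could see: the structures, the bonds that change, the level, the medium and what was asked. What it could not see: any number from the calculation. I start where it started, with the drawing.

The step as drawn: `O=[N+:4]([O-])[C@@:7](c1ccco1)(C1CC1)[C:1](=[O:9])[O-:6]>>[O:9]=[C:1]=[O:6].[O-][N+:4]([O-])=[C:7](c1ccco1)C1CC1`.

As drawn, from left to right, this step is a loss of carbon dioxide from a nitroacetate anion.

Reading the left side: C7 carries four different groups, namely the nitro group through N4, a furan ring, a three-membered cyclopropyl ring and the carboxylate carbon C1. C1 has O9 drawn double and O6 drawn with the negative charge. N4 bears a formal plus charge, with one oxygen drawn double and one drawn with a minus charge. On the right, C1 stands in `[O:9]=[C:1]=[O:6]` and C7 stands in `[O-][N+:4]([O-])=[C:7](c1ccco1)C1CC1`. The one bond that breaks is C1-C7. As drawn, O6-C1 rises to a double bond and C7-N4 rises to a double bond. O9-C1 is drawn double on both sides. C7 ends with three neighbours in place of four, and N4 ends with two oxygens that each carry a minus charge. The net charge is minus one on both sides of the arrow.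

The forecaster reasoned that everything would hinge on how well the groups on C7 could host negative charge while C1-C7 stretched. It thought the nitro group would be the decisive factor, with the electron pair left on C7 flowing into the nitrogen-oxygen framework and spreading over two oxygens. In the forecaster's view the furan ring would add delocalization as C7 flattened. The forecaster judged the anion on the product side to be well stabilized and carbon dioxide to be a good neutral leaving group. It reasoned that both should lower the barrier. The forecaster expected C1-C7 to be stretched at the transition state and still short of severed. It expected C7 to be partly flattened there and the nitro group to have begun accepting charge. That should put the transition state central on the path.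

Now the calculation, and the path itself. The path has a single stage, and the saddle point carries a single imaginary frequency of 305i cm-1.

Along the breaking bond, the optimised structures show a C1-C7 distance of 1.61 Å at the reactant end of the path and a C1-C7 distance of 2.16 Å at the transition state. The forecast of 2.05 Å for C1-C7 was 0.11 Å too short, which counts as a hit.

Energies come next. Unless the sentence names something else, read every energy as electronic energy at ωB97M-V/def2-TZVP on geometries from B3LYP-D3(BJ)/ma-def2-SVP (with p functions on hydrogen) in a conductor-like polarizable continuum model of water and every barrier as measured from the minimum at the reactant end of the path; the geometries were optimised in that medium too.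

The climb comes out as a 13.4 kcal/mol barrier in electronic energy above the minimum at the reactant end of the path at ωB97M-V/def2-TZVP//B3LYP-D3(BJ)/ma-def2-SVP (with p functions on hydrogen) in a conductor-like polarizable continuum model of water.

The blind forecast of 20.0 kcal/mol for the barrier in electronic energy above the minimum at the reactant end of the path at ωB97M-V/def2-TZVP//B3LYP-D3(BJ)/ma-def2-SVP (with p functions on hydrogen) in a conductor-like polarizable continuum model of water was 6.6 kcal/mol too high.

Across the whole step the calculation has a reaction energy that comes to 2.7 kcal/mol in electronic energy between the minima at the two ends of the path at ωB97M-V/def2-TZVP//B3LYP-D3(BJ)/ma-def2-SVP (with p functions on hydrogen) in a conductor-like polarizable continuum model of water.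

On to the bonding. Bond orders are Wiberg bond orders in the IAO basis and charges are IAO charges, at B3LYP-D3(BJ)/ma-def2-SVP (with p functions on hydrogen).

The two bonds on C7 that the step changes show a C1-C7 bond order of 0.30 at the transition state and a C7-N4 bond order of 1.13. On the departing carbon, the two bonds to oxygen show an O6-C1 bond order of 1.75 and an O9-C1 bond order of 1.75.

For charge, C1 carries a charge of 0.52 e on C1 at the reactant end of the path and a charge of 0.60 e on C1 at the transition state. C7 carries a charge of 0.00 e on C7 at the reactant end of the path and a charge of -0.08 e on C7 at the transition state.

How far has the breaking bond come? C1-C7 has made 63% of its change in bond order.

The blind forecast that the transition state would be central does not hold: the saddle point is late.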